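`C=[C:9](C)[NH:4]N.N[CH:7]=[O:8]`

N4-C7 and C9-O8 have to form and N4-C9 has to break in `C=[C:9](C)[NH:4]N.N[CH:7]=[O:8]>>C=[C:9](C)[O:8][C@H:7](N)[NH:4]N`. What is called its class here: steps of two public data sets, computed anew, whose bonds form, break and change in order between the same elements and in the same pattern as this one's. What are the two molecules? One of them, `C=[C:9](C)[NH:4]N`, is a hydrazine: one nitrogen is a plain amino end, and the inner nitrogen, N4, bears one hydrogen and is joined to C9. And C9? It is an alkene carbon, carrying a methyl group, a double bond to a methylene end, and N4. The other molecule, `N[CH:7]=[O:8]`, is formamide, in which C7 bears one hydrogen, an amino group and a double bond to O8. Neither molecule carries a formal charge as drawn, and neither holds a ring.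

What happens at each reacting atom? N4-C9 is lost, and N4 takes up its new bond, N4-C7, keeping its hydrogen and its link to the terminal nitrogen. O8 gains its new bond, C9-O8, and C7-O8 drops to a single bond. That makes four reacting atoms, N4, C7, O8 and C9, and at the saddle point they form a ring of four atoms. Look at what the drawn structures leave untouched: the double bond to the methylene end, the methyl group, the nitrogen-nitrogen bond, the amino group on C7, and every bond to hydrogen. In the product `C=[C:9](C)[O:8][C@H:7](N)[NH:4]N`, C9 bears O8 in place of N4, and C7 bears four different groups, namely hydrogen, amino, O8 and N4, drawn with one defined configuration.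

Both barriers are electronic energies in the gas phase, counted from the separated molecules, on geometries from B3LYP-D3(BJ)/def2-SVP. At B3LYP/def2-SVP this step's barrier is 62.4 kcal/mol, at B3LYP-D3(BJ)/def2-SVP 56.5 kcal/mol: a move by -5.9 kcal/mol. Its class, 121 steps computed alike, has a median of -5.4 kcal/mol for that change, with eight of ten from -7.3 kcal/mol to -4.1 kcal/mol: this step lies inside that span. What to allow for on a next step of this class computed alike: 1.9 kcal/mol around the barrier at B3LYP/def2-SVP with the class's median added, as in eight of ten or more of these steps. This step's own sum, 57.0 kcal/mol, misses its barrier at B3LYP-D3(BJ)/def2-SVP by 0.5 kcal/mol: within the allowance; without the median added the miss is 5.9 kcal/mol; this step is itself among the 121 steps counted.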